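Exam question: for `COC(=O)[CH:3]=[C:7](C)C.C[C:2](=[O:1])[O:6][OH:4]>>COC(=O)[C@@H:3]1[C:7](C)(C)[O:4]1.C[C:2]([OH:1])=[O:6]`, trace the bonds that change along the path, and give the place of the transition state and the height of the barrier.

Answer: C3-O4, C7-O4 and H4-O1 have to be made; O4-H4 and O4-O6 have to be broken. On the left stand `COC(=O)[CH:3]=[C:7](C)C`, with the double bond C3-C7, the ester group on C3 and two methyl groups on C7, and `C[C:2](=[O:1])[O:6][OH:4]`, in which O4 is bonded to H4 and O6, and O6 to C2, which bears the carbonyl oxygen O1. On the right stand `COC(=O)[C@H:3]1[O:4][C:7]1(C)C`, in which O4 is bonded to both C3 and C7 and C3-C7 drops to a single bond, and `C[C:2](=[O:6])[OH:1]`, in which O6-C2 rises to a double bond, C2-O1 drops to a single bond and the former H4 sits on O1. The first of these holds a three-membered ring. So O4 passes from the peracid to the alkene, and H4 passes from O4 to O1. As drawn, from left to right, this step is an epoxidation of an alkene by a peracid (the Prilezhaev reaction).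

Unless something else is named, an energy here is an electronic energy at B3LYP-D3(BJ)/def2-SVP in the gas phase, and a barrier is counted from the complex of the two partners. Charges are IAO charges and bond orders are Wiberg bond orders in the IAO basis.

Where does the transition state lie on the path? The transition state comes at 41% of the stretch of the path in which the bonds change, and judged by how far the bond changes have come, the transition state is early. How high does it stand? The calculation gives a barrier of 19.2 kcal/mol in electronic energy above the complex of the two partners at B3LYP-D3(BJ)/def2-SVP in the gas phase, and beside it a barrier of 28.6 kcal/mol in electronic energy above the complex of the two partners at ωB97M-V/def2-TZVP//B3LYP-D3(BJ)/def2-SVP in the gas phase. The optimised transition state has the s-cis shape: the carbonyl group on C3 has its oxygen on the same side of its bond to C3 as the double bond C3-C7.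

Do the bonds change together or one after the other? Along the path O4-O6 changes before H4-O1, and along the path H4-O1 and O4-H4 change together. The path has a single stage. Which of the two bonds at O4 that have to go is further along at the transition state? At the transition state, O4-O6 is further along than O4-H4. How do the two new bonds to O4 stand against O4-H4 there? C3-O4 is further along than O4-H4 at the transition state, and C7-O4 is further along than O4-H4 at the transition state. How does O4-O6 stand against H4-O1 at that point? At the transition state, H4-O1 is less advanced than O4-O6. Where along the path do O4-O6 and O4-H4 each reach the middle of their change? O4-O6 reaches half of its change at 42% of the stretch of the path in which the bonds change, and O4-H4 reaches half of its change at 77% of that stretch.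

Now take O4 and the bonds around it. At 50% of the stretch of the path in which the bonds change the electronic energy at B3LYP-D3(BJ)/def2-SVP in the gas phase is 18.3 kcal/mol above the complex of the two partners, with C3-O4 at 2.00 Å (bond order 0.40), C7-O4 at 1.92 Å (0.41), H4-O1 at 1.55 Å (0.20), O4-H4 at 1.04 Å (0.66), O4-O6 at 1.94 Å (0.39).

The atom to look at next is H4, between O4 and O1. At 96% of that stretch the energy is -26.0 kcal/mol, with C3-O4 at 1.60 Å (bond order 0.84), C7-O4 at 1.55 Å (0.83), H4-O1 at 1.00 Å (0.70), O4-H4 at 1.59 Å (0.16), O4-O6 at 2.30 Å (0.03). At 96% of that stretch the path is not yet at its end: the energy there lies 26.4 kcal/mol above the minimum at the product end of the path. The step comes with a -52.4 kcal/mol reaction energy in electronic energy between the minima at the two ends of the path at B3LYP-D3(BJ)/def2-SVP in the gas phase.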